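The forecaster was given the structures, the bonds that change, the level, the medium and the question. It saw no energy, no length and no charge from the calculation. I read a scheme the same way, starting with what is joined to what and then what has to change.

The reaction as drawn is `O=S(=O)(c1ccccc1)[CH:2]=[N+:6]=[N-:8].FC(F)(F)[C:9]#[CH:7]>>O=S(=O)(c1ccccc1)[C@H:2]1[N:6]=[N:8][CH:7]=[C:9]1C(F)(F)F`.

The step drawn here, read from left to right, is a 1,3-dipolar cycloaddition of a diazo compound to an alkyne.

Partner A is `[N-:8]=[N+:6]=[CH:2]S(=O)(=O)c1ccccc1`, which bears C2, N6 and N8, and partner B is `[CH:7]#[C:9]C(F)(F)F`, which bears C7 and C9.

In partner A, C2 carries a hydrogen and the phenylsulfonyl group and is joined to N6, which is joined to the end nitrogen N8. As drawn, N6 has the positive formal charge and N8 the negative one. In partner B, C9 carries the trifluoromethyl group and is triple bonded to C7, which carries a hydrogen. Two bonds form, C2-C9 and N8-C7. In the product, C2-N6 drops to a single bond and C9-C7 is drawn as a double bond. The product is a ring of five atoms, and the phenylsulfonyl group stays on C2 while the trifluoromethyl group stays on C9.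

The forecaster started from the two substituents. It reasoned that the phenylsulfonyl group would draw electron density out of partner A and leave it a rather poor donor. It reasoned that the trifluoromethyl group would do the same to partner B, which should then be a fair acceptor with no donor to pair with. The forecaster judged that two such partners would make only a moderate orbital match, and it inferred its barrier from that match.

The forecaster then turned to the two new bonds. It argued that the sulfonyl group would weaken C2 as a nucleophile. It argued that the trifluoromethyl group would make C9 the carbon best able to tolerate negative character at its neighbour C7, a premise that is probably mistaken, since that group best stabilises negative character on C9 itself. The forecaster concluded that these two effects would pull in different directions, so only a mild imbalance should appear. C2-C9 was expected to be a little shorter than N8-C7 at the transition state.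

The forecaster judged that the step would be strongly exothermic, with two pi bonds traded for two sigma bonds and a ring. It expected the transition state to sit central, with both forming bonds long next to their final single-bond lengths.

Now to the calculation. Along the path the bonds change in one stage, and the transition state has a single imaginary frequency of 429i cm-1.

Start with the orbitals of the separate partners. Partner A has the HOMO of partner A at -7.0 eV at B3LYP-D3(BJ)/def2-SVP and the LUMO of partner A at -2.5 eV at B3LYP-D3(BJ)/def2-SVP. Partner B has the HOMO of partner B at -8.9 eV at B3LYP-D3(BJ)/def2-SVP and the LUMO of partner B at -0.3 eV at B3LYP-D3(BJ)/def2-SVP. The gap from the HOMO of partner B to the LUMO of partner A at B3LYP-D3(BJ)/def2-SVP, 6.4 eV, is smaller than the gap from the HOMO of partner A to the LUMO of partner B at B3LYP-D3(BJ)/def2-SVP, 6.7 eV.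

How high is the climb? Barriers are counted from the separated molecules; unless something else is named they are given in electronic energy, in the gas phase, at ωB97M-V/def2-TZVP//B3LYP-D3(BJ)/def2-SVP. The calculation arrives at a 15.7 kcal/mol barrier in electronic energy above the separated molecules at ωB97M-V/def2-TZVP//B3LYP-D3(BJ)/def2-SVP in the gas phase. The blind forecast of 17.0 kcal/mol for the barrier in electronic energy above the separated molecules at ωB97M-V/def2-TZVP//B3LYP-D3(BJ)/def2-SVP in the gas phase came out 1.3 kcal/mol too high, which counts as a hit. Setting the product against the starting materials, it has a reaction energy in electronic energy between the separate, relaxed molecules of the two sides at ωB97M-V/def2-TZVP//B3LYP-D3(BJ)/def2-SVP in the gas phase that comes to -56.9 kcal/mol.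

Next come the two new bonds, one at a time. The optimised structure has a C2-C9 distance of 2.22 Å at the transition state. The forecast of 2.25 Å for C2-C9 came out 0.03 Å too long, which counts as a hit. For the nitrogen-carbon bond, the same structure has an N8-C7 distance of 2.30 Å. The forecast of 2.36 Å for N8-C7 came out 0.06 Å too long, which counts as a hit. The finished ring has a C2-C9 distance of 1.48 Å at the product end of the path and an N8-C7 distance of 1.42 Å. Of the stretching of the two forming bonds in the imaginary mode, C2-C9 makes up 57%.

What about the electrons? By bond order is meant the Wiberg bond order in the IAO basis, by charge the IAO charge, at B3LYP-D3(BJ)/def2-SVP. Partner A has given up 0.14 e of charge at the transition state, and partner B has taken up 0.14 e of charge at the transition state.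

The bond orders are the last thing to read. The two new bonds appear as C2-C9 with a bond order of 0.32 at the transition state and N8-C7 with a bond order of 0.27. The bonds present from the start appear as C2-N6 with a bond order of 1.31, C9-C7 with a bond order of 2.54 and N8-N6 with a bond order of 2.31.

How far have the new bonds come? C2-C9 stands at 30% of its change in bond order, and N8-C7 stands at 24% of its change in bond order. On average the two forming bonds stand at 27% of their change in bond order. The blind forecast that the transition state would be central does not hold: this is an early transition state.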